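Bonds to account for in `C[C:5]#[CH:1].Cl[B:4](c1ccccc1)[Cl:8]>>C/[C:5](=[CH:1]/[B:4](Cl)c1ccccc1)[Cl:8]`: C1-B4 forms, C5-Cl8 forms, B4-Cl8 breaks. As drawn, from left to right, this step is a haloboration of an alkyne, boron and the halogen adding to one side over four centres. Partner A is `[CH:1]#[C:5]C`, which bears C1 and C5, and partner B is `Cl[B:4]([Cl:8])c1ccccc1`, which bears B4 and Cl8.

Reading the drawing: C1 is the alkyne end that keeps its hydrogen, and C5 is the alkyne carbon with the methyl group. B4 holds the phenyl group and two chlorine atoms. Cl8 is the one that moves, and the other stays on B4. In the product C1 carries boron, C5 carries Cl8 and the methyl group, and C1-C5 is drawn double where it was triple. Boron ends up on one alkyne carbon and that chlorine on the other.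

Open questions for myself. Does boron reach C1 at the same pace as Cl8 reaches C5? How much has B4-Cl8 given way by the saddle point? Which partner gives up electrons, and what does it cost to bend each one into shape?

Bond orders are Wiberg bond orders in the IAO basis and charges are IAO charges, at B3LYP-D3(BJ)/def2-SVP. The optimised saddle point has C1-B4 at 1.67 Å and C5-Cl8 at 2.45 Å and B4-Cl8 at 1.99 Å at the transition state. Reference points for those lengths are B4-Cl8 measuring 1.77 Å at the reactant end of the path, C1-B4 measuring 1.55 Å at the product end of the path and C5-Cl8 measuring 1.76 Å.

How far has each bond come? Going by bond order, C1-B4 stands at 69% of its change in bond order at the transition state. For the chlorine's two bonds, C5-Cl8 stands at 25% of its change in bond order, and B4-Cl8 stands at 37% of its change in bond order. As for the sequence along the path, along the path C1-B4 changes before C5-Cl8, and along the path C5-Cl8 and B4-Cl8 change together. And the overall shape, with the position of the saddle point? Along the path the bonds change in one stage, and the saddle point is central.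

Now the electrons: which partner gives them? Partner A has given up 0.35 e of charge at the transition state, and partner B has taken up 0.35 e of charge at the transition state. Which atoms carry the shift? On the alkyne side, the path runs from C5 with a charge of -0.01 e at the reactant end of the path to C5 with a charge of 0.22 e at the transition state. On the boron side, it runs from Cl8 with a charge of -0.07 e at the reactant end of the path to Cl8 with a charge of -0.21 e at the transition state.

Next, energy. What follows is electronic energy at PBE0-D3(BJ)/def2-TZVP on geometries from B3LYP-D3(BJ)/def2-SVP in the gas phase, with each barrier counted from the separated molecules, wherever nothing else is named. Bending has a price for both partners: the electronic distortion energy of partner A at B3LYP-D3(BJ)/def2-SVP in the gas phase, 18.1 kcal/mol, is smaller than that of partner B, 28.9 kcal/mol. Once bent, the two partners meet with an electronic interaction energy of -33.4 kcal/mol between the two distorted partners at the transition state at B3LYP-D3(BJ)/def2-SVP in the gas phase.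

How high is the step? The calculation gives a barrier of 12.8 kcal/mol at PBE0-D3(BJ)/def2-TZVP//B3LYP-D3(BJ)/def2-SVP in the gas phase, in electronic energy, above the separated molecules. And where does it end? For the end of the step, the computed value is a -19.9 kcal/mol reaction energy at PBE0-D3(BJ)/def2-TZVP//B3LYP-D3(BJ)/def2-SVP in the gas phase, in electronic energy, between the separate, relaxed molecules of the two sides.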